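What can be said about this barrier before anything is computed for this molecule? The place to start is the drawing, and after that the reactions that change the same bonds.

What does the drawing hold? The reactant `CC[C@H]1[CH2:7][N:9]1[CH3:6]` is a three-membered ring of one nitrogen and two carbons. The nitrogen N9 carries a methyl group, whose carbon is C6. One ring carbon bears an ethyl group; the other ring carbon is C7, a methylene. With labels the reactant reads `CC[C@@H]1[N:9]([CH3:6])[CH2:7]1`.

Which bonds have to change? The products are `[CH2-:6][N+:9]1=[CH:7][C@@H]1CC` and `[H][H]`. C6 gives up H6, so C6-H6 breaks. C7 gives up H7, so C7-H7 breaks. The two hydrogens leave as one molecule, so H7-H6 forms. What stays is drawn with a positive charge on N9, a negative charge on C6 and a double bond from N9 to C7 inside the ring. The ethyl group takes no part in the drawn change.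

How high is the climb for this molecule itself? A convention comes before the number: unless something else is named, an energy here is an electronic energy at ωB97M-V/def2-TZVP on geometries from B3LYP-D3(BJ)/def2-SVP in the gas phase, and a barrier is counted from the minimum at the reactant end of the path. For the loss of the two hydrogens the calculation finds a barrier of 89.0 kcal/mol in electronic energy above the minimum at the reactant end of the path at ωB97M-V/def2-TZVP//B3LYP-D3(BJ)/def2-SVP in the gas phase.

Where does the path end? Between its two ends lies a reaction energy of 74.6 kcal/mol in electronic energy between the minima at the two ends of the path at ωB97M-V/def2-TZVP//B3LYP-D3(BJ)/def2-SVP in the gas phase.

Where on the path does the saddle point lie? Here a second convention is needed: by bond order is meant the Wiberg bond order in the IAO basis, at B3LYP-D3(BJ)/def2-SVP. By that measure, the transition state is late.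

Now to the opening question. What do the members share, and how many of them are counted?

The members of the class share this much: H7-H6 forms, C6-H6 and C7-H7 break, and N9-C6 changes its bond order, from one reactant molecule, in the data set of Grambow, Pattanaik and Green, computed anew at B3LYP-D3(BJ)/def2-SVP. Nothing else is shared by rule. The numbers of the class are counted over 35 of the reactions of this class from the data set of Grambow, Pattanaik and Green that we have computed anew, each with a path of our own that joins its two ends.

What barrier do these reactions show? Their anchor is a median barrier of the class of 89.1 kcal/mol in electronic energy above the minimum at the reactant end of the path. Toward the bottom of the spread stands a 10th-percentile barrier of the class of 78.1 kcal/mol. For the energy between the ends, the count yields a median reaction energy of the class of 76.6 kcal/mol in electronic energy.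

What does that say for the present case when it is taken out of the count? Here the class card's estimate of 89.1 kcal/mol for the barrier in electronic energy above the minimum at the reactant end of the path at ωB97M-V/def2-TZVP//B3LYP-D3(BJ)/def2-SVP in the gas phase, made without this reaction, came out 0.1 kcal/mol too high.

How good is such an estimate across the counted reactions? Tested on itself, the card has a mean absolute error of 5.1 kcal/mol for the card's own estimate of the barrier in electronic energy (the median of the other members), each member left out in turn. Counted another way, for 49% of the members the left-out estimate lies within two kcal/mol of the calculated barrier.

Can the geometry of the saddle point be estimated in the same manner? The optimised saddle point has lengths of 0.91 Å for H7-H6 and 1.89 Å for C6-H6 and 1.70 Å for C7-H7 at the transition state. Of the two breaking bonds, C7-H7 at the transition state, 1.70 Å, is shorter than C6-H6, 1.89 Å. As to their progress, C6-H6 and C7-H7 are about equally far along at the transition state.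

How do the bond lengths of the counted reactions spread? Among their saddle points one finds a 10th-percentile C6-H6 length of 1.73 Å at the transition states of the class and a 90th-percentile C7-H7 length of 1.84 Å.

What does the card give for the three distances of this reaction? For the new bond, the class card's estimate of 0.90 Å for H7-H6 at the transition state, made without this reaction, came out 0.01 Å too short. For the bond at the methyl carbon, the class card's estimate of 1.89 Å for C6-H6 at the transition state, made without this reaction, came out exactly right. For the bond at the ring carbon, the class card's estimate of 1.72 Å for C7-H7 at the transition state, made without this reaction, came out 0.02 Å too long.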